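What bonds change in `C[CH:3]=[N+:2]=[N-:1].CN(C)[CH:4]=[CH2:9]>>CN(C)[C@@H:4]1[C@H:3](C)[N:2]=[N:1][CH2:9]1`, and how high is the barrier to it?

Start with the bonds. Two bonds form, C3-C4 and N1-C9, and no bond breaks outright in the drawing. C3-N2 drops to a single bond, and C4-C9 drops to a single bond. N2-N1 stands as a double bond on both sides of the arrow.

Now take each partner in turn. The diazo partner is a chain of three heavy atoms, C3, N2 and N1, with a methyl group and one hydrogen on C3. As drawn, N2 carries a formal positive charge and N1 a formal negative charge. The other partner has a dimethylamino group on C4, and C9 is a methylene end, joined to C4 by the double bond.

Next, follow the atoms. C3 joins C4, the carbon that bears the dimethylamino group. N1, the terminal nitrogen, joins C9. Both ends of the chain thus bond to both ends of the carbon-carbon double bond. C3-C4 and N1-C9 form in the same step, and at the saddle point the reacting atoms form a ring of five atoms: C3, N2, N1, C9 and C4.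

Check the count at each atom. C3 begins with a double bond to N2 and ends with single bonds to N2 and C4. C4 begins with a double bond to C9 and ends with single bonds to C9 and C3. C9 ends with single bonds to C4 and N1, and N1 ends with a new bond to C9 beside its double bond to N2.

The product as drawn is a five-membered ring, and every atom in it is formally neutral. C3 keeps its methyl group, C4 keeps its dimethylamino group, and these two neighbours are the ring's two stereocentres.

That leaves your second question, the height of the barrier.

No structure was relaxed in a solvent: each number there rests on single points at the gas-phase geometries and is set against the gas phase; energies are electronic, at B3LYP-D3(BJ)/def2-SVP, the barrier counted from the complex of the two partners; 0.5 kcal/mol or less counts as about the same.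

For this saddle point the calculation gives a barrier of 21.8 kcal/mol in the gas phase.

Acetonitrile raises the barrier by 0.7 kcal/mol in the conductor-like model and raises it by 0.7 kcal/mol in SMD.

Toluene raises the barrier by 0.4 kcal/mol in the conductor-like model and raises it by 0.4 kcal/mol in SMD: both count as about the same as in the gas phase.

Acetonitrile and toluene leave the barrier about where the other does, 0.3 kcal/mol apart, both in the conductor-like model.

Charges are IAO charges.

The labelled atoms are C3, N2 and N1 of the diazo chain and the two vinyl carbons C4 and C9: C3-C4 and N1-C9 form, C3-N2 and C4-C9 drop to single bonds, and N2-N1 is drawn double on both sides.

The labelled atoms bear 0.33 e less charge, whatever its sign, at the transition state than at the reactant end of the path.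

Take 100 steps computed alike whose labelled atoms bear over 0.10 e less charge, signs aside, at the transition state: acetonitrile in the conductor-like model lowers the barrier in 31 of them, leaves it about the same in 36 and raises it in 33; this step is among the 33 with the higher barrier; in SMD acetonitrile raises this step's barrier.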